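`N#CC/[CH:4]=[S+:7]/[O-:2].FC(F)(F)[C:6]#[CH:9]`

Five atoms make up the ring in which the bonds change: C4, S7, O2, C6 and C9. What has to be known at the outset is how they are joined, and the reaction as drawn tells that: `N#CC/[CH:4]=[S+:7]/[O-:2].FC(F)(F)[C:6]#[CH:9]>>N#CC[C@H:4]1[S:7][O:2][C:6](C(F)(F)F)=[CH:9]1`.

Take the left side atom by atom. In `N#CC/[CH:4]=[S+:7]/[O-:2]`, C4 is doubly bonded to S7, and S7 is bonded to O2. S7 carries a formal positive charge and O2 a formal negative one. C4 also holds a methylene group that bears the cyano group. In the second reactant, `[CH:9]#[C:6]C(F)(F)F`, C6 holds the trifluoromethyl group and is triply bonded to C9, a terminal carbon with one hydrogen. Three of the ring atoms therefore come from one reactant and two from the other.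

As drawn, from left to right, this step is a 1,3-dipolar cycloaddition of a sulfine (a thiocarbonyl oxide) to an alkyne.

What must change can be read from the right side, `N#CC[C@@H:4]1[CH:9]=[C:6](C(F)(F)F)[O:2][S:7]1`. C4-C9 forms, and O2-C6 forms. C4-S7 drops to a single bond. C9-C6 is drawn triple on the left and double on the right. The drawing fixes the atoms and the bonds. It leaves open everything about energy and timing.

A careful reader has several things to ask, then. Where on the path does the transition state lie? How high is the barrier? Do C4-C9 and O2-C6 change together or one after the other? How far apart in energy are the two ends of the path? Each answer needs a number, and each number needs its terms. The level is B3LYP-D3(BJ)/def2-SVP in the gas phase and the energies are given in electronic energy, unless something else is named; a barrier is counted from the complex of the two partners. The bond orders are of Wiberg's kind, in the IAO basis.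

Now the path, from the reactant end. Where does the saddle point stand? The transition state lies at 39% of the stretch of the path in which the bonds change. Judged by the bonds, what kind of transition state is this? Judged by how far the bond changes have come, the transition state is early.

What is there to look at in the molecule at that point? The things to read are the distances C4-C9 and O2-C6, each with its bond order, and the energy beside them. 39% into the stretch of the path in which the bonds change, the electronic energy at B3LYP-D3(BJ)/def2-SVP in the gas phase stands at 15.2 kcal/mol above the complex of the two partners; C4-C9 is 2.24 Å long (bond order 0.34), O2-C6 is 2.14 Å long (0.29).

How high is the barrier? The calculation has a 15.2 kcal/mol barrier in electronic energy above the complex of the two partners at B3LYP-D3(BJ)/def2-SVP in the gas phase. Beside it stands a 22.8 kcal/mol barrier in electronic energy above the complex of the two partners at ωB97M-V/def2-TZVP//B3LYP-D3(BJ)/def2-SVP in the gas phase.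

The question of timing is still open. Do the bond changes run as one event, or as several? Along the path the bonds change in one stage. Where along the stretch is each new bond half changed? C4-C9 is half changed at 49% of the stretch of the path in which the bonds change. O2-C6 is half changed at 57% of that stretch.

One more point needs inspecting, at the far edge of the stretch. There the same two distances are what to read, with the energy beside them. 99% into the stretch of the path in which the bonds change, the electronic energy at B3LYP-D3(BJ)/def2-SVP in the gas phase stands at 41.6 kcal/mol below the complex of the two partners; C4-C9 is 1.60 Å long (bond order 0.98), O2-C6 is 1.42 Å long (1.00). At 99% of that stretch the path is not yet at its end: the energy there lies 23.5 kcal/mol above the minimum at the product end of the path. The calculation gives a reaction energy of -65.1 kcal/mol in electronic energy between the minima at the two ends of the path at B3LYP-D3(BJ)/def2-SVP in the gas phase. The def2-SVP basis is too small for the bonds of oxidised sulfur. B3LYP-D3(BJ)/def2-SVP puts this step's reaction energy too low: on the same geometries ωB97M-V/def2-TZVP gives -55.2 kcal/mol.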